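Which bonds have to be made and broken in `COC[C@@H]1[C@H](C(=O)OC)[C@@H:7]2[N:4]=[N:8][C@@:5]1(C)[N:3]=[N:1]2>>COC[C@@H]1[C@H](C(=O)OC)[CH:7]=[N:4][N:8]=[C:5]1C.[N:1]#[N:3]`, and where does the barrier of this step stand among steps of its class?

Of the bonds to be made and broken, the drawing has two, C5-N3 and N1-C7, and both break.

As drawn, from left to right, this step is a retro-Diels-Alder loss of dinitrogen from the bicyclic adduct of an azine and an alkene.

Look at the reactant. It is a bicycle with C5 and C7 as its bridgehead carbons, and three bridges of two atoms each run between them. One bridge is N3-N1, a second is N4-N8, and both of these are drawn as double bonds. The third bridge is a pair of unlabelled carbons. The one bonded to C7 carries the methyl ester group, and the one bonded to C5 carries a methoxymethyl group. C5 also bears a methyl group, and C7 bears a hydrogen. Each bridgehead is bonded to two nitrogens: C5 to N3 and N8, C7 to N1 and N4.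

With C5-N3 and N1-C7 broken, the N3-N1 unit leaves as dinitrogen, `[N:1]#[N:3]`, and N3-N1 rises to a triple bond. The other product, `COC[C@H]1[C:5](C)=[N:8][N:4]=[CH:7][C@H]1C(=O)OC`, has a single ring of six atoms: C5, N8, N4, C7 and the two carbons of the third bridge. In that ring C5-N8 and C7-N4 rise to double bonds, and N4-N8 drops to a single bond.

Gas phase, electronic energies, barriers from the reactant at its lowest located minimum; the geometries come from B3LYP-D3(BJ)/def2-SVP.

From B3LYP/def2-SVP to B3LYP-D3(BJ)/def2-SVP this step's barrier goes from 10.5 kcal/mol to 10.4 kcal/mol: by -0.1 kcal/mol.

Over 376 steps of the class, computed alike, that change has a median of +0.3 kcal/mol; its middle eight tenths run from +0.1 kcal/mol to +0.6 kcal/mol: this step lies under the lower end of that span.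

A small median move, +0.3 kcal/mol: the allowance is what to mind; take the barrier at B3LYP/def2-SVP of a next step computed alike and add the median of its class; the barrier at B3LYP-D3(BJ)/def2-SVP should lie within 0.3 kcal/mol of that: of the steps counted, eight of ten or more bear that out.

If nothing is added, this step's barrier at B3LYP/def2-SVP is 0.1 kcal/mol off the one at B3LYP-D3(BJ)/def2-SVP; the sum with the median, 10.8 kcal/mol, is 0.4 kcal/mol off, outside the allowance; on this step the median added makes the miss larger, not smaller.

The 376 steps counted include this step.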